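What sits on the atoms that react in `C[Si](C)(C)[N:9]=[N+:3]=[N-:5].N#C[C:8](C#N)=[CH2:2]>>C[Si](C)(C)[N:9]1[N:3]=[N:5][C:8](C#N)(C#N)[CH2:2]1`? N9 carries a silicon atom with three methyl groups, C8 carries two cyano groups, and C2 carries only hydrogens. N5 is the bare end of the three-nitrogen chain, and N3 stands in its middle.

The step drawn here, read from left to right, is a 1,3-dipolar cycloaddition of an azide to an alkene.

The product as drawn holds a ring of five atoms: N9, N3, N5, C8 and C2. Two bonds form, N9-C2 and N5-C8, while N9-N3 and C2-C8 each drop to a single bond. That much the drawing settles; how high the climb is and how much energy the step gives back it leaves open.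

From the structures alone, the forecaster reasoned that the two cyano groups made the alkene strongly electron-poor. It expected a barrier well below that of an unactivated alkene. The forecaster argued that the silyl group would raise the donor ability of N9 a little and would leave C2 unhindered. On the energy of reaction, the forecaster reasoned that trading two pi bonds for two new single bonds should be strongly downhill. It expected the cyano groups to lose their conjugation with the former double bond. The forecaster thought that a quaternary C8 and a weak nitrogen-nitrogen single bond would trim that gain. It expected a clearly exothermic value that would stop short of extreme.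

Such claims can only be tested once the convention is fixed. The level is ωB97M-V/def2-TZVP//B3LYP-D3(BJ)/def2-SVP in the gas phase, the energies are given in electronic energy and a barrier is counted from the separated molecules, unless something else is named.

How high, then, is the saddle point? The calculation finds a barrier that comes to 15.1 kcal/mol above the separated molecules, in electronic energy at ωB97M-V/def2-TZVP//B3LYP-D3(BJ)/def2-SVP in the gas phase. The blind forecast of 13.0 kcal/mol for the barrier in electronic energy above the separated molecules at ωB97M-V/def2-TZVP//B3LYP-D3(BJ)/def2-SVP in the gas phase lies 2.1 kcal/mol under the calculated value.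

But which kind of energy is being quoted? Zero-point energy brings a barrier that comes to 16.0 kcal/mol above the separated molecules, in electronic energy with zero-point energy at ωB97M-V/def2-TZVP//B3LYP-D3(BJ)/def2-SVP in the gas phase. The next kind of energy gives a barrier that comes to 15.7 kcal/mol above the separated molecules, in enthalpy at ωB97M-V/def2-TZVP//B3LYP-D3(BJ)/def2-SVP in the gas phase.

The free energy of activation is the free energy of the saddle point minus that of the reactants in their standard state. On that footing the step shows a barrier that comes to 27.7 kcal/mol above the separated molecules, in free energy (harmonic, 1 atm) at ωB97M-V/def2-TZVP//B3LYP-D3(BJ)/def2-SVP in the gas phase. Treating the low modes another way yields a barrier that comes to 28.9 kcal/mol above the separated molecules, in free energy (low modes after Grimme, 1 atm) at ωB97M-V/def2-TZVP//B3LYP-D3(BJ)/def2-SVP in the gas phase. A change of standard state brings a barrier that comes to 25.8 kcal/mol above the separated molecules, in free energy (harmonic, 1 M) at ωB97M-V/def2-TZVP//B3LYP-D3(BJ)/def2-SVP in the gas phase. With both changes in place the step shows a barrier that comes to 27.0 kcal/mol above the separated molecules, in free energy (low modes after Grimme, 1 M) at ωB97M-V/def2-TZVP//B3LYP-D3(BJ)/def2-SVP in the gas phase.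

Is the electronic barrier tied to one level of theory? With the saddle point and the minima on both sides kept as optimised at B3LYP-D3(BJ)/def2-SVP, the barrier in electronic energy above the separated molecules in the gas phase comes to 10.3 kcal/mol at B3LYP-D3(BJ)/def2-SVP, 12.3 kcal/mol at PBE0-D3(BJ)/def2-TZVP, 13.7 kcal/mol at ωB97X-D/6-311+G(d,p), 16.9 kcal/mol at ωB97X-D/def2-TZVP and 15.1 kcal/mol at ωB97M-V/def2-TZVP. How far does each level stand from the level of the geometry? One answer is that in electronic energy in the gas phase, the change from B3LYP-D3(BJ)/def2-SVP to PBE0-D3(BJ)/def2-TZVP//B3LYP-D3(BJ)/def2-SVP raises the barrier, counted from the separated molecules, by 2.0 kcal/mol. A second answer is that in electronic energy in the gas phase, the change from B3LYP-D3(BJ)/def2-SVP to ωB97X-D/6-311+G(d,p)//B3LYP-D3(BJ)/def2-SVP raises the barrier, counted from the separated molecules, by 3.4 kcal/mol. A third answer is that in electronic energy in the gas phase, the change from B3LYP-D3(BJ)/def2-SVP to ωB97X-D/def2-TZVP//B3LYP-D3(BJ)/def2-SVP raises the barrier, counted from the separated molecules, by 6.6 kcal/mol.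

Where does the step lead? The path ends with a reaction energy of -10.6 kcal/mol between the minima at the two ends of the path, in electronic energy at ωB97M-V/def2-TZVP//B3LYP-D3(BJ)/def2-SVP in the gas phase. The geometry's own level gives a reaction energy of -4.2 kcal/mol between the minima at the two ends of the path, in electronic energy at B3LYP-D3(BJ)/def2-SVP in the gas phase. The separated species show a reaction energy of -16.3 kcal/mol between the separate, relaxed molecules of the two sides, in electronic energy at ωB97M-V/def2-TZVP//B3LYP-D3(BJ)/def2-SVP in the gas phase. The blind forecast of -28.0 kcal/mol for the reaction energy in electronic energy between the separate, relaxed molecules of the two sides at ωB97M-V/def2-TZVP//B3LYP-D3(BJ)/def2-SVP in the gas phase lies 11.7 kcal/mol under the calculated value.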